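`CO[C@@H:6]1[C:5](=O)[CH:9]=[C:4]1C(=O)N(C)C`

A methoxy group and a hydrogen sit on C6, a dimethylamide group sits on C4, C5 carries the oxygen of a carbonyl group, and C9 bears one hydrogen. The step as drawn is `CO[C@@H:6]1[C:5](=O)[CH:9]=[C:4]1C(=O)N(C)C>>CO/[CH:6]=[C:4](/C(=O)N(C)C)[CH:9]=[C:5]=O`. The reactant contains a four-membered ring of carbon atoms. Within it, C6 is bonded to C5 and to C4, C5 is bonded to C9, and C9 is joined to C4 by a double bond. So the carbon with the methoxy group has the carbonyl carbon as one ring neighbour and the carbon with the dimethylamide group as the other.

As drawn, from left to right, this step is an electrocyclic ring opening of a cyclobutenone to a vinylketene.

Comparing the two sides of the drawing gives the bonds that change. C5-C6 breaks, and the ring is lost. C5-C9 rises to a double bond, so C5 ends up with two double bonds, one to oxygen and one to C9. C4-C6 rises to a double bond as well, and C9-C4 drops to a single bond. The methoxy group stays on C6 and the dimethylamide group stays on C4, so both of these groups stand on the open chain at the two ends of the new double bond. The stereocentre at C6 in the reactant is gone in the open chain. No bond to hydrogen appears among the changes.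

The drawing leaves several things open. How high is the barrier to this ring opening? Where along the path does the transition state lie? In how many stages do the bonds change? And what energy separates the two minima?

Throughout, energies are given in electronic energy at B3LYP-D3(BJ)/def2-SVP in the gas phase, unless something else is named, and a barrier is counted from the minimum at the reactant end of the path. In addition, the bond orders are of Wiberg's kind, in the IAO basis.

The place to look at on the path is the ring bond C5-C6, close to the crest of the energy profile. 49% into the stretch of the path in which the bonds change, the electronic energy at B3LYP-D3(BJ)/def2-SVP in the gas phase stands at 32.9 kcal/mol above the minimum at the reactant end of the path; C5-C6 is 2.08 Å long (bond order 0.44). How high is the crest itself? The climb comes out as a barrier of 32.9 kcal/mol in electronic energy above the minimum at the reactant end of the path at B3LYP-D3(BJ)/def2-SVP in the gas phase, and beside it stands a barrier of 36.4 kcal/mol in electronic energy above the minimum at the reactant end of the path at ωB97M-V/def2-TZVP//B3LYP-D3(BJ)/def2-SVP in the gas phase.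

The position of the saddle point is the next matter: the transition state comes at 51% of the stretch of the path in which the bonds change. Judged by how far the bond changes have come, the transition state is central. The ring bond has a midpoint of its own on the path: C5-C6 is half changed at 47% of the stretch of the path in which the bonds change. As for the course of the bond changes, along the path the bonds change in one stage.

Past the crest, the same ring bond is again the thing to look at, now with the carbon atoms of the broken ring drawing apart. 77% into the stretch of the path in which the bonds change, the electronic energy at B3LYP-D3(BJ)/def2-SVP in the gas phase stands at 27.0 kcal/mol above the minimum at the reactant end of the path; C5-C6 is 2.31 Å long (bond order 0.19). The point at 77% of that stretch is not the path's end: its energy stands 35.6 kcal/mol above the minimum at the product end of the path. The calculation gives a -8.6 kcal/mol reaction energy in electronic energy between the minima at the two ends of the path at B3LYP-D3(BJ)/def2-SVP in the gas phase.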